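In `COC(=O)C[C@@H:4]1[CH:5]=[CH:7][CH:2]=[CH:9]1>>COC(=O)C[C:4]1=[CH:5][CH:7]=[CH:2][CH2:9]1`, C4 bears two groups beyond its ring neighbours: the hydrogen H4 and a methylene group that leads on to a methyl ester. As drawn, from left to right, this step is a [1,5]-sigmatropic hydrogen shift. The reactant, `COC(=O)C[CH:4]1[CH:5]=[CH:7][CH:2]=[CH:9]1`, is a five-membered carbon ring with two double bonds and one saturated ring carbon. C4 is that saturated carbon, and the ester group stands one methylene group away from it. The two ring neighbours of C4 are C5 and C9. Each of them carries one hydrogen of its own and a double bond: C5 to C7, and C9 to C2. C7 and C2 are joined by a single bond and also bear one hydrogen each. C4 and C9 are directly bonded in the ring, and that ring bond is drawn single in both structures. The side chain stays on C4, and neither its methylene group nor the ester group holds a bond that changes. The atom that moves is H4: the H4-C4 bond breaks and the H4-C9 bond forms, so the hydrogen passes from C4 to its ring neighbour C9. In the same step, C4-C5 rises to a double bond and C7-C2 rises to a double bond, while C5-C7 drops to a single bond and C2-C9 drops to a single bond. In the product, `COC(=O)C[C:4]1=[CH:5][CH:7]=[CH:2][CH2:9]1`, C4 is a double-bonded ring carbon with the side chain as its one substituent, and C9 is a ring methylene holding the former H4 beside its original hydrogen. Barriers from the reactant at its lowest located minimum, in electronic energy, in the gas phase, on geometries optimised at B3LYP-D3(BJ)/def2-SVP. +1.6 kcal/mol: by so much this step's barrier moves from B3LYP-D3(BJ)/def2-SVP, 24.2 kcal/mol, to B3LYP-D3(BJ)/def2-TZVP, 25.8 kcal/mol. Over 502 steps of the class, computed alike, that change has a median of +1.4 kcal/mol; its middle eight tenths run from +0.7 kcal/mol to +1.9 kcal/mol: this step lies inside that span. A next step of this class computed alike: its barrier at B3LYP-D3(BJ)/def2-SVP plus the class's median, give or take 0.7 kcal/mol, is what to expect at B3LYP-D3(BJ)/def2-TZVP: it held in eight of ten or more of these steps. Held against this step: the sum, 25.6 kcal/mol, lies 0.2 kcal/mol from the barrier at B3LYP-D3(BJ)/def2-TZVP, 25.8 kcal/mol: inside the allowance.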